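Look first at what the forecaster could see: the two structures, the bonds that change, the level and the medium, and no number of the calculation. Here is the step as drawn: `C=C/C=C/[c:9]1o[cH:8][cH:3][cH:7]1.FC(F)C[CH:4]=[O:6]>>C=C/C=C/[C@@:9]12O[C@@H:8]([CH:3]=[CH:7]1)[O:6][C@@H:4]2CC(F)F`. As drawn, from left to right, this step is a hetero-Diels-Alder reaction of a diene with a heterodienophile. Partner A is `C=C/C=C/[c:9]1[cH:7][cH:3][cH:8]o1`, which bears C3, C7, C8 and C9, and partner B is `[O:6]=[CH:4]CC(F)F`, which bears C4 and O6.

What can you read off the drawing? Partner A is a furan ring, C9 and C8 flank its oxygen, and a dienyl chain stands on C9. Partner B is an aldehyde, with C4 doubly bonded to O6 and a difluoroethyl chain on C4. Two bonds form, C9-C4 and C8-O6. C4-O6 drops to a single bond. In the ring, C9-C7 and C3-C8 drop to single bonds, and C7-C3 rises to a double bond. This is the exo path, and the reacting atoms form a ring of six atoms.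

What would you make of the climb from there? The forecaster reasoned that breaking the conjugation of the furan ring would cost energy. The forecaster argued that an aldehyde would be a poor dienophile unless strongly activated, and that the difluoroethyl chain would activate it only mildly. From this it guessed a figure for the barrier. The forecaster thought the product would lie level with the reactants or above them in electronic energy, and that this would push the transition state toward the product side. It expected a late transition state. And the two new bonds? The forecaster reasoned that C4 was the electrophilic end of the carbonyl and that C9 was a nucleophilic terminus made richer by the dienyl chain. It expected C9 to reach C4 first, and it expected the bond from O6 to C8 to stay the longer of the two.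

Now turn to the calculation. Energies are given in electronic energy at B3LYP-D3(BJ)/def2-TZVP//B3LYP-D3(BJ)/def2-SVP in the gas phase and a barrier is counted from the separated molecules, unless something else is named. Start with the cost of reshaping the partners at the saddle point: the 31.6 kcal/mol of electronic energy to distort partner A, the 20.7 kcal/mol of electronic energy to distort partner B and the electronic interaction energy of -26.9 kcal/mol between them add up to the barrier of 25.4 kcal/mol in electronic energy above the separated molecules at B3LYP-D3(BJ)/def2-SVP in the gas phase. Comparing those two costs, the electronic distortion energy of partner B at B3LYP-D3(BJ)/def2-SVP in the gas phase, 20.7 kcal/mol, is smaller than that of partner A, 31.6 kcal/mol. For the barrier itself, the larger basis brings a barrier of 28.5 kcal/mol above the separated molecules, in electronic energy at B3LYP-D3(BJ)/def2-TZVP//B3LYP-D3(BJ)/def2-SVP in the gas phase. The blind forecast of 29.0 kcal/mol for the barrier in electronic energy above the separated molecules at B3LYP-D3(BJ)/def2-TZVP//B3LYP-D3(BJ)/def2-SVP in the gas phase lies 0.5 kcal/mol over the calculated value and counts as a hit.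

How close have the atoms come? The optimised saddle point has C9-C4 measuring 1.95 Å at the transition state. The forecast of 2.05 Å for C9-C4 is 0.10 Å longer than the calculated value and counts as a hit. Over at the oxygen, the same structure has C8-O6 measuring 1.88 Å. The forecast of 2.35 Å for C8-O6 is 0.47 Å longer than the calculated value. The guess that C8-O6 would stay the longer of the two new bonds does not hold: at the transition state it is the shorter. For scale, you can set beside these C9-C4 measuring 1.59 Å at the product end of the path and C8-O6 measuring 1.44 Å.

Lengths give you one view, and bond orders give you another. The charges are IAO charges and the bond orders are of Wiberg's kind, in the IAO basis, at B3LYP-D3(BJ)/def2-SVP. Between the closing atoms you find C9-C4 with a bond order of 0.54 at the transition state and C8-O6 with a bond order of 0.45. Inside the ring of partner A the calculation has C7-C3 with a bond order of 1.66, C9-C7 with a bond order of 1.15 and C3-C8 with a bond order of 1.19. The carbonyl of partner B stands at C4-O6 with a bond order of 1.31.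

What about charge? Partner A has given up 0.27 e of charge at the transition state, and partner B has taken up 0.27 e of charge at the transition state. On the frontier orbitals, the gap from the HOMO of partner B to the LUMO of partner A at B3LYP-D3(BJ)/def2-SVP, 6.1 eV, is larger than the gap from the HOMO of partner A to the LUMO of partner B at B3LYP-D3(BJ)/def2-SVP, 4.3 eV.

So what does the transition state look like? Along the path the bonds change in one stage. C9-C4 has covered 59% of the way to its product bond order at the transition state, and C8-O6 has covered 49% of the way to its product bond order. The two forming bonds have made 54% of their change in bond order on average. The blind forecast that the transition state would be late does not hold: this is a central transition state.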